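The step `c1ccc([C:4]#[N+:2][CH2-:5])cc1.C1CC1[N:6]=[CH2:1]>>c1ccc([C:4]2=[N:2][CH2:5][N:6](C3CC3)[CH2:1]2)cc1` has a phenyl group on C4, the carbon joined to N2, which bears the formal positive charge. C5 stands next to N2 as a methylene end with the formal negative charge. In the other molecule, a cyclopropyl group sits on N6, and C1 is a methylene end, double-bonded to N6. As drawn, from left to right, this step is a 1,3-dipolar cycloaddition of a nitrile ylide to an imine.

Two bonds form, C4-C1 and C5-N6, while C1-N6 drops to a single bond and C4-N2 drops from a triple to a double bond. The product carries a five-membered ring, and the phenyl and cyclopropyl groups stay on C4 and N6. The saddle point and the minima on both sides were optimised at B3LYP-D3(BJ)/def2-SVP; every other level in this discussion is a single point on those structures. How high does the saddle point stand above the separated molecules? What does each level give for this one saddle point, and how far does each value lie from the value at the geometry's own level?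

What follows is electronic energy at B3LYP-D3(BJ)/def2-SVP in the gas phase, with each barrier counted from the separated molecules, wherever nothing else is named. Level after level on the same structures (the saddle point and the minima on both sides, from B3LYP-D3(BJ)/def2-SVP), the barrier in electronic energy above the separated molecules in the gas phase reads 4.5 kcal/mol at B3LYP-D3(BJ)/def2-SVP, 12.6 kcal/mol at B3LYP/def2-SVP, 2.8 kcal/mol at B3LYP-D3(BJ)/6-31G(d), 6.5 kcal/mol at M06-2X/6-311+G(d,p), 4.6 kcal/mol at M06-2X/6-31G(d) and 6.8 kcal/mol at ωB97X-D/6-311+G(d,p).

Now the reaction energies, which compare the two starting molecules with the ring product `c1ccc(C2=NCN(C3CC3)C2)cc1`. The geometry's own level yields a reaction energy of -63.7 kcal/mol in electronic energy between the separate, relaxed molecules of the two sides at B3LYP-D3(BJ)/def2-SVP in the gas phase. Next comes a reaction energy of -56.9 kcal/mol in electronic energy between the separate, relaxed molecules of the two sides at B3LYP/def2-SVP//B3LYP-D3(BJ)/def2-SVP in the gas phase. The series continues with a reaction energy of -65.3 kcal/mol in electronic energy between the separate, relaxed molecules of the two sides at B3LYP-D3(BJ)/6-31G(d)//B3LYP-D3(BJ)/def2-SVP in the gas phase. The step then stands at a reaction energy of -72.2 kcal/mol in electronic energy between the separate, relaxed molecules of the two sides at M06-2X/6-31G(d)//B3LYP-D3(BJ)/def2-SVP in the gas phase. After that, the calculation gives a reaction energy of -68.0 kcal/mol in electronic energy between the separate, relaxed molecules of the two sides at M06-2X/6-311+G(d,p)//B3LYP-D3(BJ)/def2-SVP in the gas phase. The final entry is a reaction energy of -69.7 kcal/mol in electronic energy between the separate, relaxed molecules of the two sides at ωB97X-D/6-311+G(d,p)//B3LYP-D3(BJ)/def2-SVP in the gas phase.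

What remains is the distance of each barrier from the value at the geometry's own level, taken in the same order of levels. To begin, set against B3LYP-D3(BJ)/def2-SVP, B3LYP/def2-SVP//B3LYP-D3(BJ)/def2-SVP raises the barrier, counted from the separated molecules, by 8.1 kcal/mol; both barriers are in electronic energy in the gas phase. Next, set against B3LYP-D3(BJ)/def2-SVP, B3LYP-D3(BJ)/6-31G(d)//B3LYP-D3(BJ)/def2-SVP lowers the barrier, counted from the separated molecules, by 1.7 kcal/mol; both barriers are in electronic energy in the gas phase. For the third comparison, set against B3LYP-D3(BJ)/def2-SVP, M06-2X/6-31G(d)//B3LYP-D3(BJ)/def2-SVP moves the barrier, counted from the separated molecules, by 0.1 kcal/mol: the two values count as about the same; both barriers are in electronic energy in the gas phase. The fourth comparison is this one: set against B3LYP-D3(BJ)/def2-SVP, M06-2X/6-311+G(d,p)//B3LYP-D3(BJ)/def2-SVP raises the barrier, counted from the separated molecules, by 2.0 kcal/mol; both barriers are in electronic energy in the gas phase. Finally, set against B3LYP-D3(BJ)/def2-SVP, ωB97X-D/6-311+G(d,p)//B3LYP-D3(BJ)/def2-SVP raises the barrier, counted from the separated molecules, by 2.3 kcal/mol; both barriers are in electronic energy in the gas phase.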